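What changes, atom by atom, when this alkyne meets this boron compound?

Start from the drawing: `C[C:8]#[C:1]C.C[B:6](Cl)[Cl:4]>>C/[C:8](=[C:1](\C)[Cl:4])[B:6](C)Cl`. The alkyne carbons C8 and C1 are joined by a triple bond, and each bears one methyl group. The boron atom B6 has three neighbours, a methyl group and two chlorines, and Cl4 is the chlorine that reacts. As drawn, from left to right, this step is a haloboration of an alkyne, boron and the halogen adding to one side over four centres.

Two bonds form, C8-B6 and C1-Cl4, and one breaks, B6-Cl4. Cl4 passes from boron to C1, and C8-C1 drops to a double bond. In the product, C8 carries boron and its methyl group, while C1 carries Cl4 and its methyl group. B6 ends with three neighbours: C8, its methyl group and the remaining chlorine. The two methyl groups on C8 and C1 stand cis across the double bond.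

The zero of every barrier is the separated molecules; the barriers told here are electronic energies, all at B3LYP-D3(BJ)/def2-SVP; the structures are the gas-phase ones throughout, and a solvent model is laid on them in single-point calculations. This step's barrier stands at 10.8 kcal/mol in the gas phase and at 7.1 kcal/mol in a conductor-like polarizable continuum model of acetonitrile: a change of -3.7 kcal/mol. Among the steps counted for the class, 56 in all, eight of ten shifts lie from -5.6 kcal/mol to -1.0 kcal/mol, around a median of -3.3 kcal/mol; this step, itself counted, lies within that span. Turning to a further step of this class, the estimate of the barrier in the conductor-like model of acetonitrile is the value in the gas phase less 3.3 kcal/mol; the margin on that is 2.3 kcal/mol, the span's greatest distance from the median; the margin is as wide as the shift scatters in the class and says nothing of a model's accuracy; with 2.3 kcal/mol of margin on 3.3 kcal/mol, eight cases of ten share the sign of the shift, while its size runs from -5.6 kcal/mol to -1.0 kcal/mol. For the step at hand, 10.8 kcal/mol less 3.3 kcal/mol gives 7.5 kcal/mol, beside 7.1 kcal/mol computed in the conductor-like model of acetonitrile, and that leaves 0.4 kcal/mol, inside the margin; without the 3.3 kcal/mol of the rule the gap is 3.7 kcal/mol.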